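`C(N(CCC)c1cc([n:4][c:3]2[c:11]([c:6]([CH3:10])nn21)-[c:9]1[n:1]cc(c[c:7]1[N:8]([CH3:5])[CH3:2])C)C)CC`

I begin with what flanks the moving bond, C11-C9, which joins the five-membered ring to the pyridine ring. `C(N(CCC)c1cc([n:4][c:3]2[c:11]([c:6]([CH3:10])nn21)-[c:9]1[n:1]cc(c[c:7]1[N:8]([CH3:5])[CH3:2])C)C)CC` Next to the axis, C6 bears a methyl group, C3 belongs to a fused ring, N1 is bare and C7 bears a nitrogen substituent. The step is a biaryl-type turn through the plane. Going through the plane brings C3 past N1 and C6 past C7. OrbMol v2 (a neural network potential) produced both geometries and energies.

The forecaster, given only the drawing and the motion, placed the main cost on the methyl at C6 being driven into the dimethylamino group at C7 in the in-plane form, with the splayed outer bonds of the five-membered ring giving little relief. N8 could help by twisting and pyramidalising, setting its methyls above and below the ring plane and letting the C6 methyl slip between them, at some cost in conjugation with the pyridine ring. The inter-ring bond and the ring angles were also expected to bend. On the other side, N1 faced the bridgehead C3 with N4 nearby, and the forecaster foresaw a mild repulsion between lone pairs, with no attractive contact to offset it. At the start, the methyl and amino groups were thought to force a strong twist, while some conjugation and the small size of N1 held the rings short of perpendicular. The forecaster mistakenly took the remaining conjugation between the rings to be lost, though it grows as they turn into the plane; that supposed loss seemed minor beside the steric strain, and relaxation of the amino group was expected to keep the barrier moderate to high.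

Now I follow the path. The potential mimics ωB97M-V with def2-TZVPD. The twist about C11-C9 moves from about 60° at the outset to 0° at the top and to about 60° at the finish, and the torsion C3-C11-C9-C7 measures 180° at the top. For the twist at the start the forecast stood at 58°, about 2° too narrow.

Next I check the contacts. At the top, where C3 meets N1, N4···N1 is down to 2.76 Å. Where C6 passes C7, H10···H5 closes to 2.43 Å at the top. The group joined through C7-N8 turns as well.

Then I read the frame. At the outset the angle C11-C9-C7 is 121°, at the top 127°, at the finish 121°. At the top C11-C9 stands at 1.49 Å; it is 1.47 Å at the outset and 1.47 Å at the finish.

I keep one limit in mind. Only this passage was computed, not the one that brings C3 past C7.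

I come to the energy. Gas-phase electronic energy is meant, measured from the starting form. I find a climb of 12.3 kcal/mol to the saddle point. The path was followed from a single initial conformer. End minus start comes to 0.2 kcal/mol, and the two count as level. I score the barrier last. For the barrier the forecast came to 14.0 kcal/mol, 1.7 kcal/mol too high.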